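I start from the bonds in `CC[C:8]([CH2:7]C)([O-:2])[C:9](C(C)C)=[O:3]>>CC[C:8](=[O:2])[C@:9](C(C)C)([CH2:7]C)[O-:3]`: C7-C9 forms and C8-C7 breaks. C7 is the methylene end of an ethyl group. It leaves C8 and lands on C9. C8 starts with two ethyl groups and ends with one.

The step drawn here, read from left to right, is an alpha-ketol rearrangement of an alkoxide, a carbon group passing from the carbinol carbon to the carbonyl carbon.

Now the oxygens. C8 carries O2, and O2 holds the negative charge on the left. C9 carries O3 as a carbonyl oxygen. On the right the negative charge sits on O3. So O2-C8 rises to a double bond and C9-O3 drops to a single bond. C9 ends up with four different groups: O3, the ethyl group, the isopropyl group and the acyl carbon C8.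

I have both ends of the step. What stands between them? How high is the saddle point? Which kind of energy do I quote for that height? How far does the number move from one kind to the next, and how far from one level to another? Where does the step end up?

I fix the convention now. The level is ωB97M-V/def2-TZVP//B3LYP-D3(BJ)/ma-def2-SVP (with p functions on hydrogen) in a conductor-like polarizable continuum model of water, the energies are given in electronic energy and a barrier is counted from the reactant at its lowest located minimum, unless something else is named; the geometries were optimised in that medium too.

I take the bare electronic energy as my starting point. The calculation places the step at a barrier of 22.5 kcal/mol in electronic energy above the reactant at its lowest located minimum at ωB97M-V/def2-TZVP//B3LYP-D3(BJ)/ma-def2-SVP (with p functions on hydrogen) in a conductor-like polarizable continuum model of water. I commit to that and move on to the vibrations. With zero-point energy included, the step has a barrier of 21.0 kcal/mol in electronic energy with zero-point energy above the reactant at its lowest located minimum at ωB97M-V/def2-TZVP//B3LYP-D3(BJ)/ma-def2-SVP (with p functions on hydrogen) in a conductor-like polarizable continuum model of water.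

The enthalpy of activation is the enthalpy of the saddle point minus the enthalpy of the reactant. Here the computed value is a barrier of 20.9 kcal/mol in enthalpy above the reactant at its lowest located minimum at ωB97M-V/def2-TZVP//B3LYP-D3(BJ)/ma-def2-SVP (with p functions on hydrogen) in a conductor-like polarizable continuum model of water.

Now free energy, with the harmonic treatment. I write down a barrier of 21.1 kcal/mol in free energy (harmonic, 1 atm) above the reactant at its lowest located minimum at ωB97M-V/def2-TZVP//B3LYP-D3(BJ)/ma-def2-SVP (with p functions on hydrogen) in a conductor-like polarizable continuum model of water. Then I change how the low modes are treated, and I get a barrier of 21.0 kcal/mol in free energy (low modes after Grimme, 1 atm) above the reactant at its lowest located minimum at ωB97M-V/def2-TZVP//B3LYP-D3(BJ)/ma-def2-SVP (with p functions on hydrogen) in a conductor-like polarizable continuum model of water.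

One setting remains: the standard state. With harmonic modes I note a barrier of 21.1 kcal/mol in free energy (harmonic, 1 M) above the reactant at its lowest located minimum at ωB97M-V/def2-TZVP//B3LYP-D3(BJ)/ma-def2-SVP (with p functions on hydrogen) in a conductor-like polarizable continuum model of water. With the low modes treated after Grimme I note a barrier of 21.0 kcal/mol in free energy (low modes after Grimme, 1 M) above the reactant at its lowest located minimum at ωB97M-V/def2-TZVP//B3LYP-D3(BJ)/ma-def2-SVP (with p functions on hydrogen) in a conductor-like polarizable continuum model of water.

Back to electronic energy for my other question. How far does the number move with the method? Level after level on the same structures (the saddle point and the minima on both sides, from B3LYP-D3(BJ)/ma-def2-SVP (with p functions on hydrogen)), the barrier in electronic energy above the reactant at its lowest located minimum in a conductor-like polarizable continuum model of water reads 18.7 kcal/mol at B3LYP-D3(BJ)/ma-def2-SVP (with p functions on hydrogen), 21.8 kcal/mol at M06-2X/def2-TZVP, 18.7 kcal/mol at PBE0-D3(BJ)/def2-TZVP and 22.5 kcal/mol at ωB97M-V/def2-TZVP.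

That leaves the far end of the step. The path has a reaction energy of 1.8 kcal/mol in electronic energy between the minima at the two ends of the path at B3LYP-D3(BJ)/ma-def2-SVP (with p functions on hydrogen) in a conductor-like polarizable continuum model of water. The path shows a reaction energy of 1.5 kcal/mol in electronic energy between the minima at the two ends of the path at ωB97M-V/def2-TZVP//B3LYP-D3(BJ)/ma-def2-SVP (with p functions on hydrogen) in a conductor-like polarizable continuum model of water.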